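`[H]/[N:2]=[C:3](/[CH:4]=[CH:1]\C)[NH:6]C`

Trust the drawing first and nothing else. N2 bears a hydrogen and is doubly bonded to C3. C3 also carries N6, a nitrogen with one hydrogen and one methyl group, and it is singly bonded to C4. C4 bears one hydrogen and is doubly bonded to C1. C1 carries a hydrogen and a methyl group. N6 and C1 are linked through C3 and C4 and by no direct bond. What does the reaction do to these atoms? It runs `[H]/[N:2]=[C:3](/[CH:4]=[CH:1]\C)[NH:6]C>>C[CH:1]([CH:4]=[C:3]=[NH:2])[NH:6]C`. On the right, N6 sits on C1. So N6-C1 forms and N6-C3 breaks. C4-C1 drops to a single bond, and C3-C4 rises to a double bond. C3 ends up doubly bonded to both C4 and N2.

What should one make of that from the structures alone? The forecaster reasoned that the product should lie above the reactant, since a cumulene would replace the conjugated imine and alkene. It reasoned that the transition state should then resemble the product and be late. The forecaster expected N6 to loosen its hold on C3 before it could reach C1. It reasoned that the geometry at C3 in the ketenimine would need the leaving bond largely gone. N6-C3 should therefore break ahead of the formation of N6-C1. The forecaster expected one continuous stage around a single transition state. It reasoned that the lost conjugation and the poor stability of the ketenimine should make the barrier high.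

Two conventions come in here. Unless something else is named, an energy here is an electronic energy at B3LYP-D3(BJ)/def2-SVP in the gas phase, and a barrier is counted from the minimum at the reactant end of the path. By bond order is meant the Wiberg bond order in the IAO basis.

Take N6 and its two carbons: how far from each does it stand near the start of the stretch? At 2% of the stretch of the path in which the bonds change the electronic energy at B3LYP-D3(BJ)/def2-SVP in the gas phase is 32.3 kcal/mol above the minimum at the reactant end of the path, with N6-C1 at 2.42 Å (bond order 0.04), N6-C3 at 1.42 Å (1.05).

Which of N6-C1 and N6-C3 changes sooner? N6-C1 is half changed at 34% of the stretch of the path in which the bonds change, and N6-C3 is half changed at 67% of that stretch. The blind forecast that N6-C3 would change before N6-C1 along the path does not hold: along the path N6-C1 changes before N6-C3.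

How many stages does the path run in? The forecast that the path would run in one stage does not hold: the path runs in two stages through a single transition state, with no minimum between them.

And where on that stretch does the transition state lie? The transition state lies at 36% of the stretch of the path in which the bonds change. The blind forecast that the transition state would be late does not hold: judged by how far the bond changes have come, the transition state is central.

How high does the path reach at that point? The calculation gives a barrier in electronic energy above the minimum at the reactant end of the path at B3LYP-D3(BJ)/def2-SVP in the gas phase that comes to 64.5 kcal/mol. Beside it stands a barrier in electronic energy above the minimum at the reactant end of the path at ωB97M-V/def2-TZVP//B3LYP-D3(BJ)/def2-SVP in the gas phase that comes to 64.3 kcal/mol. On the height itself, the blind forecast of 48.0 kcal/mol for the barrier in electronic energy above the minimum at the reactant end of the path at B3LYP-D3(BJ)/def2-SVP in the gas phase lies 16.5 kcal/mol under the calculated value.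

Back to N6 at that same point: how far has it moved from C3 toward C1? At 36% of the stretch of the path in which the bonds change the electronic energy at B3LYP-D3(BJ)/def2-SVP in the gas phase is 64.5 kcal/mol above the minimum at the reactant end of the path, with N6-C1 at 1.89 Å (bond order 0.56), N6-C3 at 1.54 Å (0.85).

At 36% of that stretch the path is not yet at its end: the energy there lies 42.6 kcal/mol above the minimum at the product end of the path. The whole step comes with a 21.9 kcal/mol reaction energy in electronic energy between the minima at the two ends of the path at B3LYP-D3(BJ)/def2-SVP in the gas phase.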